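`C[C:2](=[O:8])[C:6](C)=[C:5]=N`

The ring of atoms to keep in view: at the saddle point, C2, C6, C5 and O8 make up a ring of four atoms. The step as drawn: `C[C:2](=[O:8])[C:6](C)=[C:5]=N>>[H]/N=[C:5]1/[O:8][C:2](C)=[C:6]1C`.

The bonds that change in this step: a carbon-oxygen bond forms, a carbon-carbon single bond becomes a double bond, a carbon-carbon double bond becomes a single bond and a carbon-oxygen double bond becomes a single bond; the members of its class, steps that start from one molecule, drawn from a public data set and recomputed here, share this pattern.

Of a structure only the changing bonds, and which of them have an atom in common, decide on membership; 8 non-hydrogen atoms is the largest member's size.

The reactant is an open chain, a ketone joined directly to a ketenimine. C2 is the carbonyl carbon: it carries a methyl group, a double bond to O8 and a single bond to C6. C6 carries the second methyl group and a double bond to C5. C5 is the middle carbon of the cumulated unit, with a double bond to a nitrogen that bears one hydrogen. O8 is bonded to C2 alone, and the chain O8, C2, C6, C5 has no direct link between its two ends. C5-O8 forms and joins those ends. C6-C5 drops to a single bond, C2-C6 rises to a double bond, and C2-O8 drops to a single bond. The product has a four-membered ring with one oxygen in it. O8 now bears two single bonds, to C2 and C5, and C2 and C6 each bear a methyl group on the new ring double bond. C5 bears the imine nitrogen outside the ring.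

The two barriers told here count from the minimum at the reactant end of the path; in this class one molecule passes through the saddle point; all at B3LYP-D3(BJ)/def2-SVP in the gas phase, the geometries and harmonic frequencies too.

Zero-point energy is what a molecule's vibrations keep at absolute zero; a barrier takes in its change from starting point to saddle point.

This step's barrier goes from 27.3 kcal/mol in electronic energy to 25.6 kcal/mol with zero-point energy: by -1.7 kcal/mol.

Among 108 steps of this class the correction runs from -1.6 kcal/mol to -0.3 kcal/mol in four cases of five, with -0.9 kcal/mol as its median; the step told here lies under that range.

With 0.9 kcal/mol taken off, the electronic barrier met the barrier with zero-point energy within 0.7 kcal/mol in at least four of five counted steps; the same serves for a further step of the class.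

The rule's answer for this step is 26.4 kcal/mol, the calculated barrier 25.6 kcal/mol; they part by 0.8 kcal/mol: outside the margin.

How often such an estimate holds was counted on some computed cases of the class; for further cases it may hold less often.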